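`C[CH2:4][OH:7].C[C:2](C)=[N:3]c1ccc(Br)cc1>>C[CH:4]=[O:7].C[CH:2](C)[NH:3]c1ccc(Br)cc1`

`C[CH2:4][OH:7].C[C:2](C)=[N:3]c1c(F)c(F)c(F)c(F)c1F>>C[CH:4]=[O:7].C[CH:2](C)[NH:3]c1c(F)c(F)c(F)c(F)c1F`

The two reactions drawn here belong to one class: read from left to right, each is an uncatalysed transfer of two hydrogens from an alcohol to an imine.

The single change between the two structures is the aromatic ring on the imine nitrogen N3. In the 4-bromophenyl member, this six-membered carbon ring has one bromine atom, on the ring carbon opposite the one bonded to N3. In the pentafluorophenyl member, the same ring has five fluorine atoms, one on each of the other five ring carbons. The changed group therefore stands directly on N3, a reacting atom that gains a bond. The alcohol, ethanol, is the same in both members: its carbon C4 bears a methyl group, the oxygen O7, the reacting hydrogen H4 and a further hydrogen, and O7 bears the reacting hydrogen H7. The imine carbon C2 carries two methyl groups and is doubly bonded to N3. Two bonds break: H4-C4 and O7-H7. Two bonds form: H4-C2 and H7-N3. C4-O7 rises to a double bond, and C2-N3 drops to a single bond. One product in each member is acetaldehyde, in which C4 keeps its methyl group and its further hydrogen. The other is a secondary amine: N3 bears the former H7, the aromatic ring of its member and C2, and C2 bears the former H4 and the two methyl groups.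

Which barrier is the lower is said only for gaps over 1.0 kcal/mol; the numbers compared are electronic energies at B3LYP-D3(BJ)/def2-SVP; one set of geometries, from the gas phase, serves both media; either member's barrier starts from the separated molecules. The 4-bromophenyl member's barrier stands at 17.6 kcal/mol and the pentafluorophenyl member's at 21.2 kcal/mol in the gas phase: the two lie 3.6 kcal/mol apart, and the 4-bromophenyl member has the lower barrier. In a conductor-like polarizable continuum model of acetonitrile one finds a barrier of 19.4 kcal/mol for the 4-bromophenyl member and of 22.7 kcal/mol for the pentafluorophenyl member; between the two lies a gap of 3.3 kcal/mol, the 4-bromophenyl member being the lower. With the change of medium the 4-bromophenyl member's barrier moves by +1.8 kcal/mol and the pentafluorophenyl member's by +1.5 kcal/mol: the gap (the pentafluorophenyl member's barrier less the 4-bromophenyl member's) goes from +3.6 kcal/mol to +3.3 kcal/mol and so moves by 0.3 kcal/mol. Among 192 counted pairs that 189 reactions of the class form, the same change of medium moves a barrier by 1.3 kcal/mol in the median and a pair's gap by 0.3 kcal/mol, sizes without sign; eight of ten gaps move by 0.7 kcal/mol or less; of the 103 pairs with a called gap in the gas phase the order is the same in the conductor-like model of acetonitrile for 79, the other way round for none and too close to call for 24; the class's count takes in this pair too. Turning to a further pair of the class, take the gap in the gas phase as the estimate of the gap in the conductor-like model of acetonitrile, usually to within 0.7 kcal/mol; a single barrier is another matter: its median move, 1.3 kcal/mol, is at least twice the gap's, 0.3 kcal/mol; how true the continuum model is lies outside these numbers. For this pair the gap's move is 0.3 kcal/mol: within the 0.7 kcal/mol that covers eight cases of ten; the pair's order holds: the 4-bromophenyl member has the lower barrier in the gas phase and in the conductor-like model of acetonitrile.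

How often such an estimate holds was counted on some computed cases of the class; for further cases it may hold less often.

The gas-phase barriers are better taken from ωB97M-V/def2-TZVP, which on the same geometries gives 29.1 kcal/mol for the 4-bromophenyl member and 32.6 kcal/mol for the pentafluorophenyl member.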